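What sits on the reacting atoms? Read the drawing: `CC[C:6](=O)[O:8]/[C:1](C)=[N:4]/c1ccc([N+](=O)[O-])cc1>>CC[C:6](=O)[N:4](c1ccc([N+](=O)[O-])cc1)[C:1](C)=[O:8]`. On the left, C6 is a carbonyl carbon that carries an ethyl group and is bonded to O8. C1 carries a methyl group and stands between O8 and N4, with a double bond to N4. N4 bears a nitrophenyl ring. On the right, N4 holds C6, C1 and the ring, and C1 carries a double bond to O8. N4-C6 forms and O8-C6 breaks; C1-O8 rises to a double bond and C1-N4 drops to a single bond. The step drawn here, read from left to right, is a Mumm rearrangement.

What has to be known about the saddle point between these two structures? How high it lies, certainly; but high in which kind of energy, and counted from where? The convention comes before any number: energies are given in electronic energy at ωB97M-V/def2-TZVP//B3LYP-D3(BJ)/def2-SVP in the gas phase and a barrier is counted from the reactant at its lowest located minimum, unless something else is named. On that footing, the calculation finds a 20.7 kcal/mol barrier at ωB97M-V/def2-TZVP//B3LYP-D3(BJ)/def2-SVP in the gas phase, in electronic energy, above the reactant at its lowest located minimum.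

Is a bare electronic number enough? Vibrations are missing from it. With zero-point energy included, the step has a 20.2 kcal/mol barrier at ωB97M-V/def2-TZVP//B3LYP-D3(BJ)/def2-SVP in the gas phase, in electronic energy with zero-point energy, above the reactant at its lowest located minimum. Enthalpy is the next kind to ask about, and there the step has a 19.8 kcal/mol barrier at ωB97M-V/def2-TZVP//B3LYP-D3(BJ)/def2-SVP in the gas phase, in enthalpy, above the reactant at its lowest located minimum.

Free energy comes next, and a sceptic asks at once how the soft vibrations were treated. Taken as harmonic, they leave a 21.7 kcal/mol barrier at ωB97M-V/def2-TZVP//B3LYP-D3(BJ)/def2-SVP in the gas phase, in free energy (harmonic, 1 atm), above the reactant at its lowest located minimum. The treatment of low modes after Grimme gives each vibration an entropy between that of a harmonic oscillator and that of a free rotor, nearer the rotor the softer the vibration, while zero-point energy and enthalpy stay harmonic. That treatment yields a 20.9 kcal/mol barrier at ωB97M-V/def2-TZVP//B3LYP-D3(BJ)/def2-SVP in the gas phase, in free energy (low modes after Grimme, 1 atm), above the reactant at its lowest located minimum. And the shift from the bare electronic number? Going from electronic energy to free energy (low modes after Grimme, 1 atm) at B3LYP-D3(BJ)/def2-SVP in the gas phase moves the barrier, counted from the reactant at its lowest located minimum, by 0.2 kcal/mol: the two values count as about the same.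

What of the standard state? The calculation places a 21.7 kcal/mol barrier at ωB97M-V/def2-TZVP//B3LYP-D3(BJ)/def2-SVP in the gas phase, in free energy (harmonic, 1 M), above the reactant at its lowest located minimum beside a 20.9 kcal/mol barrier at ωB97M-V/def2-TZVP//B3LYP-D3(BJ)/def2-SVP in the gas phase, in free energy (low modes after Grimme, 1 M), above the reactant at its lowest located minimum.

One question remains: from where is the count begun? Every barrier so far starts from the reactant at its lowest located minimum, and the path has a starting point of its own. That other zero yields an 18.6 kcal/mol barrier at ωB97M-V/def2-TZVP//B3LYP-D3(BJ)/def2-SVP in the gas phase, in electronic energy, above the minimum at the reactant end of the path.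

Where does the step lead? The path closes with a -11.8 kcal/mol reaction energy at ωB97M-V/def2-TZVP//B3LYP-D3(BJ)/def2-SVP in the gas phase, in electronic energy, between the minima at the two ends of the path. The step also shows a -13.3 kcal/mol reaction energy at B3LYP-D3(BJ)/def2-SVP in the gas phase, in electronic energy, between the minima at the two ends of the path.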